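Let us put the step on the board and read off the bonds to be made and broken: `COc1ccc([CH:9]=[N+:7]=[N-:1])cc1.c1coc([C:3]#[CH:8])n1>>COc1ccc([C@@H:9]2[N:7]=[N:1][CH:8]=[C:3]2c2ncco2)cc1`. Two bonds form, C9-C3 and N1-C8. Nothing breaks outright. C9-N7 drops to a single bond. C3-C8, a triple bond in the alkyne, is a double bond in the new ring. N7-N1 is drawn double on both sides of the arrow.

The step drawn here, read from left to right, is a 1,3-dipolar cycloaddition of a diazo compound to an alkyne.

We look at the partners in turn. C9 carries a hydrogen and the methoxyphenyl ring, and it is joined to the inner nitrogen N7, which bears the positive charge as drawn; the end nitrogen N1 bears the negative one. On the other partner, C3 carries the oxazole ring and C8 carries the hydrogen. So C9 has to reach C3 while N1 reaches C8. The saddle point and the minima on both sides are optimised at B3LYP-D3(BJ)/def2-SVP, and every other level here is a single point on those structures. At that saddle point the reacting atoms C9, N7, N1, C8 and C3 form a ring of five atoms.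

What does it cost to reach this ring, and how far does that number differ from level to level? How much energy separates the two ends of the step?

Energies are given in electronic energy at B3LYP-D3(BJ)/def2-SVP in the gas phase and a barrier is counted from the separated molecules, unless something else is named. For the geometry's own level, the calculation finds a barrier of 6.6 kcal/mol in electronic energy above the separated molecules at B3LYP-D3(BJ)/def2-SVP in the gas phase. The first single point on these structures yields a barrier of 5.1 kcal/mol in electronic energy above the separated molecules at B3LYP-D3(BJ)/6-31G(d)//B3LYP-D3(BJ)/def2-SVP in the gas phase. The second one yields a barrier of 12.2 kcal/mol in electronic energy above the separated molecules at M06-2X/def2-TZVP//B3LYP-D3(BJ)/def2-SVP in the gas phase.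

Now we turn to the far end of the arrow, the ring product `COc1ccc([C@@H:9]2[N:7]=[N:1][CH:8]=[C:3]2c2ncco2)cc1`, with C9 as its stereocentre. Here we start from a reaction energy that comes to -55.5 kcal/mol in electronic energy between the separate, relaxed molecules of the two sides at B3LYP-D3(BJ)/def2-SVP in the gas phase. The first single point brings a reaction energy that comes to -59.4 kcal/mol in electronic energy between the separate, relaxed molecules of the two sides at B3LYP-D3(BJ)/6-31G(d)//B3LYP-D3(BJ)/def2-SVP in the gas phase. The second brings a reaction energy that comes to -53.0 kcal/mol in electronic energy between the separate, relaxed molecules of the two sides at M06-2X/def2-TZVP//B3LYP-D3(BJ)/def2-SVP in the gas phase.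

We go back to the saddle point and write each shift beside the geometry's own level, in the same order as before. Set against B3LYP-D3(BJ)/def2-SVP, B3LYP-D3(BJ)/6-31G(d)//B3LYP-D3(BJ)/def2-SVP lowers the barrier, counted from the separated molecules, by 1.5 kcal/mol; both barriers are in electronic energy in the gas phase. For the remaining level on the board, set against B3LYP-D3(BJ)/def2-SVP, M06-2X/def2-TZVP//B3LYP-D3(BJ)/def2-SVP raises the barrier, counted from the separated molecules, by 5.6 kcal/mol; both barriers are in electronic energy in the gas phase.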